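How far is the barrier of this step corrected, and what margin do I keep for a further step?

Start with the ring of atoms in which the bonds change, and read it from the reaction as drawn: `C[C:7](C)=[N+:1]=[N-:8].COC[C:2]#[N:4]>>COC[C:2]1=[N:4][N:8]=[N:1][C:7]1(C)C`. The step drawn here, read from left to right, is a 1,3-dipolar cycloaddition of a diazo compound to a cyano group.

At the saddle point the reacting atoms form a ring of five atoms: C7, N1, N8, N4 and C2. The diazo compound `C[C:7](C)=[N+:1]=[N-:8]` has a chain of three atoms, C7, N1 and N8. C7 carries two methyl groups and is joined to N1 by a double bond; N1 bears the formal positive charge, and N8, at the end of the chain, bears the formal negative charge. The other molecule, `COC[C:2]#[N:4]`, has a cyano group in which C2 is joined to N4 by a triple bond, and C2 carries a methoxymethyl group. Two bonds form between the molecules: C7-C2 at one end of the chain and N8-N4 at the other. C7-N1 drops to a single bond, and C2-N4 drops to a double bond. The product `COC[C:2]1=[N:4][N:8]=[N:1][C:7]1(C)C` has a new ring of five atoms, in which C7 bears four single bonds and N1 and N8 bear no formal charge.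

Both barriers start from the separated molecules; B3LYP-D3(BJ)/def2-SVP, gas phase, is the level of geometries, harmonic frequencies and energies alike; in this class two molecules meet at the saddle point. No vibration is ever at rest; what all of them keep at absolute zero is the zero-point energy, and its change enters the barrier. A correction of +1.2 kcal/mol leads from this step's barrier of 12.9 kcal/mol in electronic energy to 14.1 kcal/mol with zero-point energy. Over 57 counted steps of the class: a median correction of +1.4 kcal/mol, +0.9 kcal/mol to +1.8 kcal/mol for four in five; this step's correction lies inside that range. Add 1.4 kcal/mol to a further step's electronic barrier to estimate its barrier with zero-point energy; of the class's counted steps at least four in five lay within the margin, 0.5 kcal/mol. Here: 12.9 kcal/mol plus 1.4 kcal/mol makes 14.3 kcal/mol, against 14.1 kcal/mol computed: 0.2 kcal/mol apart, inside the margin.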